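How far along its path does the saddle point of `COC[C:8](=[C:7]=[O:9])[C:1](C)=[O:3].C[C:5]#[CH:10]>>COC[c:8]1[c:7](=[O:9])[cH:10][c:5](C)[o:3][c:1]1C` lie, and how does this step stand among its like?

Start with the bonds that have to be made: O3-C5 and C7-C10 are the two that form, and no bond breaks outright as drawn. As drawn, from left to right, this step is a [4+2] cycloaddition of an alpha-oxoketene with an alkyne to a 4H-pyran-4-one.

Let us read the two partners atom by atom. In `COC[C:8](=[C:7]=[O:9])[C:1](C)=[O:3]` the central carbon is C8. It carries three things: the ketene carbon C7, which is doubly bonded to C8 and to O9; the ketone carbon C1; and a methoxymethyl group. C1 bears a methyl group and is doubly bonded to O3. The chain O3, C1, C8, C7 is a run of four atoms, with O3 at one end and C7 at the other, and those two ends are the atoms that take up the alkyne. In `C[C:5]#[CH:10]` the triple bond joins C5 and C10. C5 bears a methyl group, and C10 bears a hydrogen. The new bond O3-C5 joins the ketone oxygen to the carbon with the methyl group. The new bond C7-C10 joins the ketene carbon to the carbon with the hydrogen.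

The bonds between these atoms change as well. O3-C1 drops to a single bond. C1-C8 rises to a double bond. C8-C7 drops to a single bond. C5-C10 goes from a triple bond to a double bond. C7-O9 is drawn double on both sides of the arrow.

The product `COC[c:8]1[c:1](C)[o:3][c:5](C)[cH:10][c:7]1=[O:9]` has a six-membered ring as drawn. Going round it from the oxygen, one meets O3, C1, C8, C7, C10, C5, and then O3 again. O3 has C1 on one side and C5 on the other, and each of these two carbons carries its methyl group. C8 keeps the methoxymethyl group and stands between C1 and C7. C7 lies across the ring from O3 and carries O9 as the ring's ketone oxygen. C10 is the one ring carbon with a hydrogen.

Energies are electronic, at B3LYP-D3(BJ)/def2-SVP in the gas phase, counted from the complex of the two partners; how far a bond has come means the share made of its change in Wiberg bond order between the path's two ends. This step's barrier is 18.9 kcal/mol and its reaction energy -59.4 kcal/mol. At the saddle point O3-C5 measures 2.34 Å (bond order 0.12) and C7-C10 measures 1.99 Å (bond order 0.38). There the two forming bonds have come 23% of their way on the mean; in its class, 102 steps computed alike, the median is 24% and eight of ten lie between 15% and 27%: this step lies inside that span. Cut in two at their median reaction energy, -58.8 kcal/mol, these steps part so: the more downhill half has its saddle points at a median of 21%, the other half at 26%: in this class the bonds have come less far at the saddle points of the more downhill steps; this step is of the more downhill half. Its class beside two others computed alike, in the order of their median reaction energies; each gives that median and the median of how far the bonds have come at the saddle points: this step's own class, 102 steps: -58.8 kcal/mol, 24%; 43 steps of the kind a [2,3]-sigmatropic rearrangement of an allylic sulfoxide or selenoxide (the Mislow-Evans type): -10.6 kcal/mol, 45%; 181 steps of the kind a retro-Diels-Alder loss of an alkyne from a 7-oxanorbornadiene to a furan: +11.1 kcal/mol, 60%. Of every 100 steps of this step's class 0 have the bond in O3-C5's place further along at the saddle point, 81 the one in C7-C10's place, and in 19 the two are level or no call can be made; in this step C7-C10 is the further along. A next step of this step's class has 9 points to allow for around the class's median: eight of ten or more of its steps keep within that; less far the more downhill that next step is. At the more reliable ωB97M-V/def2-TZVP the median reaction energy for the [2,3]-sigmatropic rearrangement of an allylic sulfoxide or selenoxide would be about -2 kcal/mol in place of -10.6 kcal/mol. In solution an allylic sulfoxide is as a rule more stable than its sulfenate, so that rearrangement usually runs slightly uphill.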